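`C[Si:5](C)(C)[C@H:4]1[CH:3]=[CH:1][CH:9]=[C:6]1c1ccco1>>C[Si:5](C)(C)[C@@H:3]1[CH:4]=[C:6](c2ccco2)[CH:9]=[CH:1]1`

`CC(=O)[C:6]1=[CH:9][CH:1]=[CH:3][C@H:4]1[Si:5](C)(C)C>>CC(=O)[C:6]1=[CH:4][C@H:3]([Si:5](C)(C)C)[CH:1]=[CH:9]1`

Each of the two reactions drawn here, read from left to right, is a [1,5]-sigmatropic shift of a silyl group around a cyclopentadiene ring.

Both reactions share one framework: a five-membered carbon ring with two carbon-carbon double bonds and one saturated ring carbon, which bears a hydrogen and a trimethylsilyl group. The atom labels also mean the same thing in both reactions. In each reactant, Si5 stands on the saturated carbon C4, and the ring runs from C4 through C3, C1, C9 and C6 back to C4, with double bonds at C3-C1 and C9-C6. Si5-C3 forms and Si5-C4 breaks, with C3 a direct ring neighbour of C4. In the ring, C4-C6 rises to a double bond and C3-C1 drops to a single bond. Likewise, C1-C9 rises to a double bond and C9-C6 drops to a single bond.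

The one group that is changed sits on C6: the 2-furyl member carries a 2-furyl group there, and the acetyl member carries an acetyl group, joined through its carbonyl carbon. C6 is an atom of neither Si5-C3 nor Si5-C4. It is bonded directly to C4, and C4 stands between C6 and C3. Each product is an isomer of its reactant, with the trimethylsilyl group and a hydrogen on the saturated carbon C3 and the varied group still on C6.

Either member's barrier starts from the reactant at its lowest located minimum; a gap is called only where it is larger than 1.0 kcal/mol; all barriers here are electronic energies from one level, B3LYP-D3(BJ)/def2-SVP; the geometries come from the gas phase for both media.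

In the gas phase the calculation gives 15.4 kcal/mol for the 2-furyl member and 14.6 kcal/mol for the acetyl member, a gap of 0.8 kcal/mol: too close to call.

In a conductor-like polarizable continuum model of acetonitrile, the 2-furyl member has a barrier of 14.8 kcal/mol and the acetyl member one of 13.2 kcal/mol; the acetyl member's is the lower by 1.6 kcal/mol.

The barriers move by -0.6 kcal/mol for the 2-furyl member and by -1.4 kcal/mol for the acetyl member between the gas phase and the conductor-like model of acetonitrile; taken as the acetyl member's barrier less the 2-furyl member's, the gap is -0.8 kcal/mol in the gas phase and -1.6 kcal/mol in the conductor-like model of acetonitrile, a move of 0.8 kcal/mol.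

Taking the counted pairs of the class together, 132 pairs of 107 reactions, 0.1 kcal/mol is the median size of a barrier's move and 0.2 kcal/mol that of a gap's; eight of ten gaps move by 0.5 kcal/mol or less; among the 98 pairs with a called gap in the gas phase the order is the same in the conductor-like model of acetonitrile for 95, the other way round for none and too close to call for 3; the count holds this pair too.

Should a further pair of this class come up, the gap in the conductor-like model of acetonitrile is usually found within 0.5 kcal/mol of the gap in the gas phase; a single barrier moves no further here than a gap: 0.1 kcal/mol in the median against 0.2 kcal/mol; the 0.5 kcal/mol comes from the spread of the gaps' moves and holds nothing of the error of the continuum model.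

The gap of this pair moves by 0.8 kcal/mol, which lies beyond the 0.5 kcal/mol of eight in ten; too close to call in the gas phase, the pair's order is called in the conductor-like model of acetonitrile: the acetyl member has the lower barrier.

How often such an estimate holds was counted on some computed cases of the class; for further cases it may hold less often.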